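Which bonds have to be made and broken in `[H]/N=[CH:1]/[NH:2]/[C:5](N)=[C:4](\C)N>>[H]/N=[CH:1]/[C@:4](C)(N)/[C:5](N)=[N:2]/[H]`? A class here gathers steps in which the same bonds change; in this step a carbon-carbon bond forms, a carbon-nitrogen bond breaks, a carbon-nitrogen single bond becomes a double bond and a carbon-carbon double bond becomes a single bond; its fellow members are steps that start from one molecule, from two public data sets, recomputed here. In the steps of one class the same bonds change and the same ones share an atom; the members have at most 10 non-hydrogen atoms.

What is the starting molecule? Reactant and product are isomers, each an open chain with no ring as drawn. In the reactant, C1 carries one hydrogen and a double bond to an imine nitrogen, which bears a hydrogen of its own. C1 is singly bonded to N2, a nitrogen with one hydrogen. N2 is also bonded to C5, which carries an amino group. C5 is double-bonded to C4, which carries a methyl group and another amino group.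

Which changes connect these atoms? C4-C1 forms and N2-C1 breaks in the same step. N2-C5 rises to a double bond, and C5-C4 drops to a single bond. At the saddle point, the reacting atoms C1, N2, C5 and C4 form a ring of four atoms.

What is new in the product? C4 is now a saturated stereocentre with four different substituents: the methyl group, the amino group, C1 and C5. C5 is now the carbon of an amidine, whose imine nitrogen N2 bears one hydrogen. C1 is now an imine carbon bonded to C4.

In this class one molecule passes through the saddle point; level, geometries and harmonic frequencies: B3LYP-D3(BJ)/def2-SVP; an ideal gas, 298.15 K, 1 atm; barriers count from the minimum at the reactant end of the path. A free energy of activation holds more than the electronic barrier: the changes in zero-point energy and thermal enthalpy, and the entropy change times minus the temperature. The electronic barrier of this step, 53.6 kcal/mol, becomes 52.2 kcal/mol in free energy: the correction amounts to -1.4 kcal/mol. -1.7 kcal/mol is the median correction over 194 of the class's steps, and -3.4 kcal/mol to -0.6 kcal/mol holds four in five of them; the step told here lies inside that range. With 1.7 kcal/mol taken off, the electronic barrier met the barrier in free energy within 1.7 kcal/mol in at least four of five counted steps; the same serves for a further step of the class. For this step the median correction gives 51.9 kcal/mol, the computed barrier 52.2 kcal/mol: a gap of 0.3 kcal/mol, inside the margin.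

How often such an estimate holds was counted on some computed cases of the class; for further cases it may hold less often.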